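Start with what sits on the reacting atoms. One molecule is `C/[N:2]=[N:3]/N`: N2 carries a methyl group, N3 carries an amino group, and the two nitrogens share a double bond. The other is `O[CH:9]([OH:4])[CH3:7]`: C9 carries the methyl group C7, the hydroxyl group made of O4 and H4, and a second hydroxyl group.

Which bonds can change? The pair has two channels. Channel 1 is drawn as `C/[N:2]=[N:3]/N.O[CH:9]([OH:4])[CH3:7]>>O[CH:9]=[O:4].C[N:2]([NH:3]N)[CH3:7]`. H4-N3 and C7-N2 form, O4-H4 and C9-C7 break, C9-O4 rises to a double bond, and N3-N2 drops to a single bond. The reacting atoms form a ring of six atoms at the transition state. The products are `[O:4]=[CH:9]O` and `C[N:2]([CH3:7])[NH:3]N`, with C7 on N2 and the former H4 on N3.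

Channel 2 is drawn as `C/[N:2]=N/N.C[CH:9](O)[OH:4]>>C[CH2:9]O.C/[N+:2](=N/N)[O-:4]`. O4-N2 and C9-H4 form, and O4-H4 and C9-O4 break. The products are `C[CH2:9]O` and `C/[N+:2]([O-:4])=N/N`, with O4 on N2 and the former H4 on C9.

What would one expect from these drawings alone? The forecaster reasoned that a six-atom ring would let the bonds stretch and form with ease. It thought that the methyl group would migrate poorly and that the carbon-carbon bond would be strong. The forecaster pictured O4 compressed between carbon and nitrogen in channel 2. It reasoned that a strong carbon-oxygen bond would have to be cleaved there. The forecaster expected that channel 1 would have the lower barrier, and it guessed a size for the margin.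

The energies are the RGD1 data set's own, at B3LYP-D3/TZVP; the set assigned each saddle point to its reaction with a trained classifier and reports no path followed from any of them at a DFT level; bond orders and charges are ours, at B3LYP-D3(BJ)/def2-SVP on the data set's geometries.

The level is B3LYP-D3/TZVP in the gas phase and the energies are given in electronic energy, unless something else is named; a barrier is counted from the separate reactants, each as the data set optimised it on its own.

The blind forecast that channel 1 would have the lower barrier holds: the barrier in electronic energy at B3LYP-D3/TZVP in the gas phase (above the separate reactants, each as the data set optimised it on its own) on channel 2, 84.3 kcal/mol, is higher than that on channel 1, 69.2 kcal/mol.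

Turning to the margin: the blind forecast of 12.0 kcal/mol for the gap by which channel 1 would lie below the other, both barriers taken in electronic energy at B3LYP-D3/TZVP in the gas phase (above the separate reactants, each as the data set optimised it on its own), came out 3.1 kcal/mol too small.

Channel 1 has the lower barrier of the two channels told here, and the barrier in electronic energy at B3LYP-D3/TZVP in the gas phase (above the separate reactants, each as the data set optimised it on its own) of channel 2 lies 15.1 kcal/mol above that of channel 1.

What do the two saddle points look like? The optimised structure of channel 1 has H4-N3 at 1.10 Å and C7-N2 at 2.41 Å and O4-H4 at 1.43 Å and C9-C7 at 2.25 Å at the transition state of channel 1.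

The bond orders are of Wiberg's kind, in the IAO basis, at B3LYP-D3(BJ)/def2-SVP on the data set's geometries.

How far has each bond come in this channel? H4-N3 stands at 72% of its change in bond order at the transition state of channel 1, and C7-N2 stands at 30% of its change in bond order. Of the two bonds that break, O4-H4 stands at 74% of its change in bond order, and C9-C7 stands at 57% of its change in bond order. C7-N2 is the bond to set beside the other three: H4-N3 is further along than C7-N2 at the transition state of channel 1, at the transition state of channel 1, C7-N2 is less advanced than O4-H4, and at the transition state of channel 1, C9-C7 is further along than C7-N2.

And channel 2? Its saddle point has O4-N2 at 1.97 Å and C9-H4 at 1.31 Å and O4-H4 at 1.14 Å and C9-O4 at 2.18 Å at the transition state of channel 2. On the two bonds that form: O4-N2 stands at 27% of its change in bond order, and C9-H4 stands at 43% of its change in bond order. For the two that break, O4-H4 stands at 43% of its change in bond order, and C9-O4 stands at 66% of its change in bond order. Here the comparison runs through O4-N2 and C9-O4: C9-H4 is further along than O4-N2 at the transition state of channel 2, at the transition state of channel 2, O4-N2 is less advanced than O4-H4, and at the transition state of channel 2, C9-O4 is further along than O4-N2. Next, at the transition state of channel 2, C9-H4 is less advanced than C9-O4, and at the transition state of channel 2, O4-H4 is less advanced than C9-O4.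

Where do the two saddle points stand between reactants and products? The transition state is central in both channels.

What about the energy of the two product sides? The reaction energy in electronic energy at B3LYP-D3/TZVP in the gas phase (between the molecules of the two sides, each as the data set optimised it on its own) on channel 1, 7.8 kcal/mol, is lower than that on channel 2, 26.0 kcal/mol.

One bond breaks in both channels: O4-H4. The share of its change in bond order that O4-H4 has made at the transition state of channel 1, 74%, is larger than that at the transition state of channel 2, 43%, and O4-H4 at the transition state of channel 1, 1.43 Å, is longer than that bond at the transition state of channel 2, 1.14 Å.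

Does the O4-H4 distance at the transition state go along with the barrier here?

In this pair the lower barrier in electronic energy at B3LYP-D3/TZVP in the gas phase goes with the longer O4-H4 distance at the transition state.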